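`CO/[C:3](=[N:1]\C)[N-:4][N+:8]#[C:7]c1cccc(C#N)c1`

Let us start at the board with what the drawing gives us. C3 carries a methoxy group, is doubly bonded to N1 and singly bonded to N4. N1 carries a methyl group. N4 bears the formal negative charge and is joined to N8, which bears the formal positive charge. N8 is triply bonded to C7, and C7 carries a phenyl ring with a cyano group on it. Here is the whole change as drawn: `CO/[C:3](=[N:1]\C)[N-:4][N+:8]#[C:7]c1cccc(C#N)c1>>CO[c:3]1[n:1](C)[c:7](-c2cccc(C#N)c2)[n:8][n:4]1`. As drawn, from left to right, this step is a ring closure of an N-imidoyl nitrile imine to a 4H-1,2,4-triazole.

Reading across the arrow, we see C7-N1 form as the one new bond. The chain of N1, C3, N4, N8 and C7 closes on itself, so the product holds a five-membered ring. The drawing also moves multiple bonds: C3-N1 drops to a single bond, N4-C3 rises to a double bond, and C7-N8 goes from triple to double. The formal charges are gone from the product.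

So what do we want from the calculation? How high is the saddle point on the way to that ring? From where do we count it? How does the figure move when we keep the structures and change the level, and when we add a continuum?

We settle the convention: unless something else is named, barriers are counted from the reactant at its lowest located minimum and given in electronic energy, in the gas phase, at ωB97M-V/def2-TZVP//B3LYP-D3(BJ)/def2-SVP. On that footing, the calculation puts the step at a barrier of 4.6 kcal/mol at ωB97M-V/def2-TZVP//B3LYP-D3(BJ)/def2-SVP in the gas phase, in electronic energy, above the reactant at its lowest located minimum. The path has a starting point of its own as well, and from there we write a barrier of 4.6 kcal/mol at ωB97M-V/def2-TZVP//B3LYP-D3(BJ)/def2-SVP in the gas phase, in electronic energy, above the minimum at the reactant end of the path.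

Now we turn to the level of theory: level after level on the same structures (the saddle point and the minima on both sides, from B3LYP-D3(BJ)/def2-SVP), the barrier in electronic energy above the reactant at its lowest located minimum in the gas phase reads 5.5 kcal/mol at B3LYP-D3(BJ)/def2-SVP, 6.5 kcal/mol at M06-2X/6-311+G(d,p), 5.5 kcal/mol at ωB97X-D/def2-SVP, 5.7 kcal/mol at ωB97X-D/def2-TZVP and 4.6 kcal/mol at ωB97M-V/def2-TZVP. We set two of these beside the method of the geometry. In electronic energy in the gas phase, the change from B3LYP-D3(BJ)/def2-SVP to ωB97X-D/def2-SVP//B3LYP-D3(BJ)/def2-SVP moves the barrier, counted from the reactant at its lowest located minimum, by 0.0 kcal/mol: the two values count as about the same. In electronic energy in the gas phase, the change from B3LYP-D3(BJ)/def2-SVP to ωB97X-D/def2-TZVP//B3LYP-D3(BJ)/def2-SVP moves the barrier, counted from the reactant at its lowest located minimum, by 0.2 kcal/mol: the two values count as about the same.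

Three continuum models go on the board last. Going from the gas phase to a conductor-like polarizable continuum model of toluene at B3LYP-D3(BJ)/def2-SVP, in electronic energy, moves the barrier, counted from the reactant at its lowest located minimum, by 0.6 kcal/mol: the two values count as about the same. Going from the gas phase to a conductor-like polarizable continuum model of acetonitrile at B3LYP-D3(BJ)/def2-SVP, in electronic energy, raises the barrier, counted from the reactant at its lowest located minimum, by 1.2 kcal/mol. Going from the gas phase to the SMD (solvation model based on density) continuum model of acetonitrile at B3LYP-D3(BJ)/def2-SVP, in electronic energy, raises the barrier, counted from the reactant at its lowest located minimum, by 1.5 kcal/mol.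

Where does the step lead? The step carries a -51.7 kcal/mol reaction energy at B3LYP-D3(BJ)/def2-SVP in the gas phase, in electronic energy, between the minima at the two ends of the path. The same step carries a -59.5 kcal/mol reaction energy at ωB97M-V/def2-TZVP//B3LYP-D3(BJ)/def2-SVP in the gas phase, in electronic energy, between the minima at the two ends of the path.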